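What barrier, what lengths for the forming bonds and what position along the path belong to the transition state of the step `C[N+:4](=[CH2:2])[CH2-:8].C/[CH:1]=[CH:3]\CC#N>>C[N:4]1[CH2:2][C@H:1](C)[C@H:3](CC#N)[CH2:8]1`?

The forecaster could see the structures, the bonds that change, the level, the medium and what was asked; every number of the calculation stayed hidden from it. The step drawn here, read from left to right, is a 1,3-dipolar cycloaddition of an azomethine ylide to an alkene. Partner A is `[CH2:2]=[N+:4]([CH2-:8])C`, which bears C2, N4 and C8, and partner B is `C/[CH:1]=[CH:3]\CC#N`, which bears C1 and C3. As drawn, partner A has N4 between C2 and C8, with a double bond to C2, a positive formal charge on N4, a negative formal charge on C8 and a methyl group on N4. In partner B, C1 and C3 share the double bond; C1 bears a methyl group and C3 bears a cyanomethyl group. The bonds C2-C1 and C8-C3 form. C1-C3 drops to a single bond, and C2-N4 drops to a single bond. A ring of five atoms closes, and the product is `C[C@H]1CN(C)C[C@H]1CC#N`.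

The forecaster judged partner A to be high in energy and very reactive because neither C2 nor C8 bore a withdrawing substituent. The forecaster reasoned that its frontier orbital would lie high and would match well even with an unactivated alkene. A low barrier should come from that reactivity. The forecaster expected that barrier to be raised somewhat by the two alkyl substituents of partner B as they eclipsed the approaching ends of partner A. The transition state should come early with little reorganization, and the forming bonds should be long. The forecaster thought that neither substituent would conjugate with the double bond, so the bias between the two forming bonds should be mild. The forecaster reasoned that the cyano group would withdraw slightly through the methylene group and, probably mistakenly, that this would leave C3 marginally the more electron-poor end, whereas such a pull usually leaves the far carbon, C1, the poorer one. It expected the methyl group on C1 to donate weakly. C8-C3 was expected to be a little shorter than C2-C1, and the two lengths should stay close.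

The energies come first in this answer, and the geometry comes after them. Here the level is ωB97M-V/def2-TZVP//B3LYP-D3(BJ)/def2-SVP in the gas phase, energies are told in electronic energy and a barrier is measured from the separated molecules, save where something else is named. The ring closure carries a -74.7 kcal/mol reaction energy between the separate, relaxed molecules of the two sides, in electronic energy at ωB97M-V/def2-TZVP//B3LYP-D3(BJ)/def2-SVP in the gas phase. On the way to the saddle point the step has a 2.7 kcal/mol barrier above the complex of the two partners, in electronic energy at ωB97M-V/def2-TZVP//B3LYP-D3(BJ)/def2-SVP in the gas phase. The step also has a -1.6 kcal/mol barrier above the separated molecules, in electronic energy at ωB97M-V/def2-TZVP//B3LYP-D3(BJ)/def2-SVP in the gas phase. The blind forecast of 11.0 kcal/mol for the barrier in electronic energy above the separated molecules at ωB97M-V/def2-TZVP//B3LYP-D3(BJ)/def2-SVP in the gas phase turned out 12.6 kcal/mol too high. The separated molecules first bind to a complex that lies 4.3 kcal/mol below them; the saddle point lies above that complex and below the separated molecules: hence the minus sign.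

What do the two partners pay to reach the saddle-point geometry? The electronic distortion energy of partner A at B3LYP-D3(BJ)/def2-SVP in the gas phase, 4.4 kcal/mol, and that of partner B, 4.0 kcal/mol, are about the same. Once distorted, the pair has an electronic interaction energy of -13.0 kcal/mol between the two distorted partners at the transition state at B3LYP-D3(BJ)/def2-SVP in the gas phase. On the frontier orbitals, the gap from the HOMO of partner B to the LUMO of partner A at B3LYP-D3(BJ)/def2-SVP, 7.4 eV, is larger than the gap from the HOMO of partner A to the LUMO of partner B at B3LYP-D3(BJ)/def2-SVP, 4.0 eV.

Now the saddle point itself. The optimised structure has a single imaginary frequency of 228i cm-1. Of the stretching of the two forming bonds in the imaginary mode, C2-C1 makes up 54%. Next come the two lengths that the question asks for. The saddle point has C2-C1 at 2.51 Å at the transition state. The forecast of 2.30 Å for C2-C1 turned out 0.21 Å too short. The same structure shows C8-C3 at 2.55 Å. The forecast of 2.22 Å for C8-C3 turned out 0.33 Å too short. The finished ring holds C2-C1 at 1.56 Å at the product end of the path and C8-C3 at 1.55 Å.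

The last part of the question concerns position along the path. The charges are IAO charges and the bond orders are of Wiberg's kind, in the IAO basis, at B3LYP-D3(BJ)/def2-SVP. Between the partners, partner A has given up 0.13 e of charge at the transition state, and partner B has taken up 0.13 e of charge at the transition state. How far have the bonds themselves come? The bond order of C2-C1 at the transition state, 0.23, and that of C8-C3, 0.21, are about the same. Within the partners the structure has a bond order of 1.35 for C2-N4 at the transition state, a bond order of 1.34 for N4-C8 and a bond order of 1.67 for C1-C3. C2-C1 has made 19% of its change in bond order, and C8-C3 has made 18% of its change in bond order. On average the two forming bonds stand at 18% of their change in bond order. The blind forecast that the transition state would be early holds: the transition state is early.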